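The forecaster could see the drawn structures, the bonds that change, and the method to be used; of the calculated energies and geometries it could see nothing. The starting material is `O=[CH:7][NH:4][CH2:3][CH2:8][C:1]#[CH:6]`, a formamide whose nitrogen N4 carries a two-carbon tether ending in an alkyne. The products are the imine `[NH:4]=[CH2:3]` and the allenyl aldehyde `O=[CH:7][CH:6]=[C:1]=[CH2:8]`. Read off the drawings, C7-C6 forms, C7-N4 breaks and C3-C8 breaks. The reacting atoms C7, N4, C3, C8, C1 and C6 make up a ring of six atoms at the transition state, and the group that moves across it is the formyl carbon C7.

The forecaster reasoned that a carbon group moving across such a ring should be more demanding than a hydrogen doing the same. It reasoned that the amide stabilisation would be given up with nothing comparable in return. It also argued that the electrophilic formyl carbon and the alkyne end should be a poor pairing, so that charge separation could not help. The forecaster concluded that the barrier should be high, of the kind expected when a carbon-carbon single bond and an amide bond go in the same step. The forecaster assumed that the step would cost energy overall, and it inferred that the transition state should look like the products. It therefore expected a stretched breaking carbon-carbon bond and an already fairly short new one.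

Now to the calculated geometry. At the start the optimised structure has C3-C8 measuring 1.54 Å at the reactant end of the path, and at the saddle point it shows C3-C8 measuring 2.53 Å at the transition state. On this distance, the forecast of 2.15 Å for C3-C8 is 0.38 Å shorter than the calculated value. The new bond comes next, with C7-C6 measuring 1.85 Å against C7-C6 measuring 1.49 Å at the product end of the path. The blind forecast of 1.95 Å for C7-C6 at the transition state is 0.10 Å longer than the calculated value and counts as a hit. The amide bond goes from C7-N4 measuring 1.36 Å at the reactant end of the path to C7-N4 measuring 1.51 Å at the transition state.

How far has each bond come? A word on the bookkeeping: the charges are IAO charges and the bond orders are of Wiberg's kind, in the IAO basis, at B3LYP-D3(BJ)/def2-SVP. By that count, C3-C8 has made 78% of its change in bond order at the transition state, and C7-C6 has made 53% of its change in bond order. For the amide bond, C7-N4 has made 33% of its change in bond order. Across the set, on average the three forming and breaking bonds stand at 54% of their change in bond order. As to where the saddle point lies on the path, the blind forecast that the transition state would be late does not hold: the saddle point is central.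

That leaves the height of the climb. For the energies, energies are given in electronic energy at M06-2X/def2-TZVP//B3LYP-D3(BJ)/def2-SVP in the gas phase, unless something else is named, and a barrier is counted from the minimum at the reactant end of the path. The overall change is a reaction energy in electronic energy between the minima at the two ends of the path at M06-2X/def2-TZVP//B3LYP-D3(BJ)/def2-SVP in the gas phase that comes to 32.5 kcal/mol. The geometry method itself gives a 57.8 kcal/mol barrier in electronic energy above the minimum at the reactant end of the path at B3LYP-D3(BJ)/def2-SVP in the gas phase. A second functional returns a 62.4 kcal/mol barrier in electronic energy above the minimum at the reactant end of the path at ωB97M-V/def2-TZVP//B3LYP-D3(BJ)/def2-SVP in the gas phase. The reference value is a 61.5 kcal/mol barrier in electronic energy above the minimum at the reactant end of the path at M06-2X/def2-TZVP//B3LYP-D3(BJ)/def2-SVP in the gas phase. Against that figure, the blind forecast of 56.0 kcal/mol for the barrier in electronic energy above the minimum at the reactant end of the path at M06-2X/def2-TZVP//B3LYP-D3(BJ)/def2-SVP in the gas phase lies 5.5 kcal/mol under the calculated value.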